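How far along its path does the saddle point of this step lie, and does this step go with its class?

Let us start at the reactant end of the path, before any bond has started to change, and take the whole step as drawn, `C[C:7]#[N+:3][O-:5].CC(=O)/[CH:9]=[CH:6]/C(F)(F)F>>CC(=O)[C@@H:9]1[C:7](C)=[N:3][O:5][C@H:6]1C(F)(F)F`. As drawn, from left to right, this step is a 1,3-dipolar cycloaddition of a nitrile oxide to an alkene.

Look at the two molecules one at a time. One is the nitrile oxide, `C[C:7]#[N+:3][O-:5]`. Its three reacting atoms form a chain: C7, N3 and O5. C7 carries a methyl group and is joined to N3 by a triple bond. N3 bears a positive formal charge and O5 a negative one. The other molecule is the alkene, `CC(=O)/[CH:9]=[CH:6]/C(F)(F)F`. Its double bond joins C9 and C6, and each of these two carbons carries one hydrogen. C9 bears an acetyl group, bonded through that group's carbonyl carbon. C6 bears a trifluoromethyl group. The acetyl and trifluoromethyl groups stand trans across the double bond as drawn.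

Now compare these with the product, `CC(=O)[C@@H:9]1[C:7](C)=[N:3][O:5][C@H:6]1C(F)(F)F`. Two bonds form in the same step, and each links one end of the three-atom chain to one end of the alkene double bond. C7-C9 forms, joining the carbon with the methyl group to the carbon with the acetyl group. O5-C6 forms, joining the oxygen to the carbon with the trifluoromethyl group. C7-N3, drawn as a triple bond in the nitrile oxide, drops to a double bond. C9-C6 drops to a single bond. N3-O5 is drawn as a single bond on both sides of the arrow. The product as drawn carries no formal charges.

Walk round the product and you meet C7, N3, O5, C6 and C9, and then C7 again, which makes a five-membered ring. The methyl group is still on C7, the acetyl group on C9 and the trifluoromethyl group on C6. C9 and C6 are neighbours in that ring, and each is a stereocentre as drawn, with its one hydrogen. At the saddle point the same five reacting atoms form a ring of five atoms, with C7-C9 and O5-C6 still forming.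

At B3LYP-D3(BJ)/def2-SVP in the gas phase: electronic energies, counted from the complex of the two partners; a bond's progress is the share made of its change in Wiberg bond order between the path's two ends. 13.3 kcal/mol is the barrier, -31.5 kcal/mol the reaction energy. The saddle point in numbers: C7-C9 2.19 Å (bond order 0.29) and O5-C6 2.17 Å (bond order 0.28). There the two forming bonds have come 30% of their way on the mean; in its class, 1,461 steps computed alike, the median is 26% and eight of ten lie between 21% and 31%: this step lies at the upper edge of that span, within a point of its end. Cut in two at their median reaction energy, -34.6 kcal/mol, these steps part so: the more downhill half has its saddle points at a median of 24%, the other half at 29%: in this class the bonds have come less far at the saddle points of the more downhill steps; this step is of the less downhill half. Over 87 classes computed alike the classes' saddle points lie at a median of 27% in the most downhill third of the classes, by their median reaction energies (-107.9 kcal/mol to -31.5 kcal/mol), of 39% in the middle third and of 51% in the third at the uphill end (-9.5 kcal/mol to +39.7 kcal/mol); this step's class, at -34.6 kcal/mol, stands in the first third; for related steps textbooks know this direction, the more downhill the earlier the saddle point, as the Hammond postulate. Eight of ten or more of the steps of this step's class keep within 5 points of its median; allow for as much on a next step of the class; less far the more downhill that next step is. On the same geometries the more reliable ωB97M-V/def2-TZVP gives this step a reaction energy of -40.4 kcal/mol. At ωB97M-V/def2-TZVP the median reaction energy for this step's class would be about -45 kcal/mol in place of -34.6 kcal/mol.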